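The question is how far along its path the saddle point of this step lies, and where it stands among the steps of its class. As drawn, the step reads `CC(C)O[C:5](=[O:3])[CH:9]=[C:2]=[O:6].FC(F)(F)[C:8](C(F)(F)F)=[O:1]>>CC(C)O[C:5]1=[CH:9][C:2](=[O:6])[O:1][C:8](C(F)(F)F)(C(F)(F)F)[O:3]1`. On the left stand two molecules. One is `CC(C)O[C:5](=[O:3])[CH:9]=[C:2]=[O:6]`. In it, C5 is the carbon of an ester group, doubly bound to O3 and carrying the isopropoxy group through its other oxygen. C9 carries one hydrogen and stands between C5 and C2. C2 is the ketene carbon, doubly bound to C9 on one side and to O6 on the other. The other molecule is `[O:1]=[C:8](C(F)(F)F)C(F)(F)F`, hexafluoroacetone. Its carbon C8 carries two trifluoromethyl groups and is doubly bound to O1, and O1 carries nothing else.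

As drawn, from left to right, this step is a [4+2] cycloaddition of an alpha-oxoketene with a carbonyl compound to a 1,3-dioxin-4-one.

Read along the labels, the chain O3, C5, C9, C2 of the oxoketene meets the pair C8, O1 of the carbonyl compound. Two bonds form. O3-C8 forms between the ester oxygen and the carbon that bears both trifluoromethyl groups. C2-O1 forms between the ketene carbon and the carbonyl oxygen of the partner. The drawing shows no bond that breaks; what else changes there is the order of bonds. C5-C9 rises to a double bond. O3-C5 drops to a single bond. C9-C2 drops to a single bond. C8-O1 drops to a single bond.

The product is `CC(C)O[C:5]1=[CH:9][C:2](=[O:6])[O:1][C:8](C(F)(F)F)(C(F)(F)F)[O:3]1`. Its ring has six members: C5, C9, C2, O1, C8 and O3. Four of these, C5, C9, C2 and O3, come from the oxoketene, and two, C8 and O1, from the carbonyl compound. In the product, C5 carries the isopropoxy group and is bound to O3 in the ring. C9 keeps its one hydrogen. C2 carries O6, as it does on the left, and is also bound to O1. C8 carries both trifluoromethyl groups and stands between the ring oxygens O1 and O3.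

Counted from the complex of the two partners, the energies are electronic, at B3LYP-D3(BJ)/def2-SVP in the gas phase; how far a bond has come is measured by the share made of its change in Wiberg bond order from end to end of the path. 6.1 kcal/mol up to the saddle point, -12.4 kcal/mol from end to end of the path. The saddle point in numbers: O3-C8 1.84 Å (bond order 0.39) and C2-O1 2.07 Å (bond order 0.21). 31%: so far, on the mean, the two forming bonds have come at the saddle point; over 91 steps of the class, computed alike, the median is 24%, and the middle eight tenths run from 21% to 31%: this step lies at the upper edge of that span, within a point of its end. Of these steps the half with a reaction energy of -23.1 kcal/mol or under has its saddle points at a median of 23%, the other half at 27%: in this class the bonds have come less far at the saddle points of the more downhill steps; this step is of the less downhill half. Three classes computed alike, in the order of their median reaction energies, each with that median and with the median of how far the bonds have come at its saddle points: a 1,3-dipolar cycloaddition of a nitrile imine to an alkene, 279 steps: -56.1 kcal/mol, 23%; this step's class, 91 steps: -23.1 kcal/mol, 24%; a cheletropic loss of sulfur dioxide from a 3-sulfolene to a diene, 485 steps: +1.0 kcal/mol, 54%. In this step's class the bonds have come within 7 points of the class's median in eight of ten or more of the steps: so much to allow for on a next step of the class; less far the more downhill that next step is. At the more reliable ωB97M-V/def2-TZVP the median reaction energy for the cheletropic loss of sulfur dioxide from a 3-sulfolene to a diene would be about +14 kcal/mol in place of +1.0 kcal/mol.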